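`C=CC[N:6]=[N+:2]=[N-:8].Fc1cc(F)cc([C:9]#[CH:4])c1`

Start with what hangs on each reacting atom. In the azide, N6 carries the allyl group, N2 is the central nitrogen and N8 is the terminal nitrogen with nothing attached. In the alkyne, C9 carries the aryl ring with its two fluorines and C4 carries a hydrogen. The step as drawn is `C=CC[N:6]=[N+:2]=[N-:8].Fc1cc(F)cc([C:9]#[CH:4])c1>>C=CC[n:6]1[n:2][n:8][cH:4][c:9]1-c1cc(F)cc(F)c1`. As drawn, from left to right, this step is a 1,3-dipolar cycloaddition of an azide to an alkyne.

Reading the drawing across the arrow, two bonds form: N6-C9 joins the nitrogen bearing the allyl group to the carbon bearing the aryl ring, and N8-C4 joins the terminal nitrogen to the carbon bearing the hydrogen. The allyl double bond is drawn the same on both sides of the arrow. The product holds a five-membered ring of three nitrogens and two carbons. The allyl group on N6 and the aryl ring on C9 stand on neighbouring atoms of it. The azide nitrogens N6, N2 and N8 and the alkyne carbons C9 and C4 all belong to that ring.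

Anyone planning this reaction wants three things from the calculation: the height of the barrier, the place of the transition state on the path, and the state of the two new bonds on the way across. Unless something else is named, an energy here is an electronic energy at B3LYP-D3(BJ)/def2-SVP in the gas phase and a barrier is counted from the complex of the two partners. Bond orders are Wiberg bond orders in the IAO basis and charges are IAO charges.

How high is the barrier? The calculation puts the transition state at a 19.2 kcal/mol barrier above the complex of the two partners, in electronic energy at B3LYP-D3(BJ)/def2-SVP in the gas phase. Right beside it stands a 22.7 kcal/mol barrier above the complex of the two partners, in electronic energy at ωB97M-V/def2-TZVP//B3LYP-D3(BJ)/def2-SVP in the gas phase.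

Where does the transition state lie? 29% of the stretch of the path in which the bonds change lies before the transition state. How far have the bond changes come there? Judged by how far the bond changes have come at the transition state, 22% on average (under 40% early, over 60% late), the transition state is early; the per cent of the stretch says where it lies on the way, which is another measure. The path runs in one stage.

Now look at the atoms of N6-C9 and N8-C4 themselves: once 29% of the stretch of the path in which the bonds change lies behind, the electronic energy at B3LYP-D3(BJ)/def2-SVP in the gas phase has come to 19.2 kcal/mol above the complex of the two partners; N6-C9 measures 2.22 Å (bond order 0.25), N8-C4 measures 2.14 Å (0.32).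

Back to the same pair, N6-C9 and N8-C4, in the forming ring: once 96% of that stretch lies behind, the energy has come to -52.9 kcal/mol; N6-C9 measures 1.48 Å (bond order 1.13), N8-C4 measures 1.40 Å (1.27).

The point at 96% of that stretch is not the path's end: its energy stands 14.4 kcal/mol above the minimum at the product end of the path. Overall, the calculation gives a reaction energy that comes to -67.3 kcal/mol between the minima at the two ends of the path, in electronic energy at B3LYP-D3(BJ)/def2-SVP in the gas phase.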